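The forecaster could see the two drawn structures, the bonds that change, the level of theory and the medium; no energy and no geometry from the calculation was in view. The reactant `N[c:3]1[cH:5][n:4][nH][c:8]1N` is a five-membered ring of three carbons and two nitrogens, with an amino group on C3 and another on C8. In the product `N[C:3]1=[CH:5][N:4]2N[C:8]21N` the ring atoms N4 and C8 are joined. C8-N4 forms, and this single new bond divides the old ring into a four-membered ring of C3, C5, N4 and C8 and a three-membered ring of N4, the nitrogen that bears hydrogen, and C8. As drawn, no bond is broken and no atom leaves.

The forecaster reasoned that the cost of the step would lie in giving up the cyclic conjugation of the reactant and in building two small fused rings. It thought that the two amino groups would give no help worth counting toward the barrier. With no leaving group at hand, the forecaster expected no electronic route that could ease the closure, and the barrier was expected to be very large. The forecaster judged that the product would lie high above the reactant. On that ground the transition state should look like the product, and the new bond should already be contracted from its ring-spanning separation at the saddle point.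

The geometry comes before the energies. The reacting atoms C8 and N4 form a ring of three atoms with the bridging nitrogen at the transition state, and the calculation gives C8-N4 measuring 1.85 Å at the transition state, against C8-N4 measuring 1.46 Å at the product end of the path. The saddle point carries a single imaginary frequency of 684i cm-1, and the path runs in one stage. For what comes next, charges are IAO charges and bond orders are Wiberg bond orders in the IAO basis, at B3LYP-D3(BJ)/def2-SVP. The calculation finds C8-N4 with a bond order of 0.44 at the transition state, and C8-N4 has made 40% of its change in bond order. Around the ring it finds C8-C3 with a bond order of 0.93, C3-C5 with a bond order of 1.69 and C5-N4 with a bond order of 1.11. The charges at the two ends of the new bond are 0.17 e on C8 at the reactant end of the path and -0.26 e on N4. At the saddle point the calculation gives 0.35 e on C8 at the transition state and -0.43 e on N4.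

Now the energies, with this convention: unless something else is named, an energy here is an electronic energy at ωB97M-V/def2-TZVP on geometries from B3LYP-D3(BJ)/def2-SVP in the gas phase, and a barrier is counted from the minimum at the reactant end of the path. For the product the calculation gives a reaction energy of 72.0 kcal/mol in electronic energy between the minima at the two ends of the path at ωB97M-V/def2-TZVP//B3LYP-D3(BJ)/def2-SVP in the gas phase. As for the height of the saddle point, on this one geometry the barrier in electronic energy above the minimum at the reactant end of the path in the gas phase comes to 94.6 kcal/mol at B3LYP-D3(BJ)/def2-SVP, 91.6 kcal/mol at M06-2X/def2-TZVP and 90.2 kcal/mol at ωB97M-V/def2-TZVP.

The verdicts go guess by guess. On the length of the new bond, the blind forecast of 1.80 Å for C8-N4 at the transition state came out 0.05 Å too short, which counts as a hit. On the place of the saddle point along the path, the blind forecast that the transition state would be late does not hold: the saddle point is central. On the barrier, the blind forecast of 75.0 kcal/mol for the barrier in electronic energy above the minimum at the reactant end of the path at ωB97M-V/def2-TZVP//B3LYP-D3(BJ)/def2-SVP in the gas phase came out 15.2 kcal/mol too low.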